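Which bonds have to be made and broken in `CN(C[O:5][CH:7]=O)[CH:1]=[O:2]>>CN1C[O:5][CH:1]1[O:2][CH:7]=O`, and what does its barrier come to in two kinds of calculation?

Two carbon-oxygen bonds form, a carbon-oxygen bond breaks and a carbon-oxygen double bond becomes a single bond: this step and the other members of its class, steps that start from one molecule, taken from two public data sets and computed anew, share this pattern of bonds. Membership goes by the changing bonds and by which of them share an atom, not by what else the molecule bears; the largest member has 10 non-hydrogen atoms.

Let us put labels on those changes: C1-O5 forms, C7-O2 forms, C7-O5 breaks, and C1-O2 drops to a single bond. The reactant is one open-chain molecule, `CN(C[O:5][CH:7]=O)[CH:1]=[O:2]`, built round a tertiary amide nitrogen. That nitrogen bears three groups: a methyl group, a formyl group made up of C1 and O2, and a methylene group bonded to O5. C1 carries one hydrogen, its double bond to O2 and its bond to the nitrogen. O5 links the methylene carbon to C7, the carbon of a formate ester, and C7 carries one hydrogen, a double bond to its own oxygen and the single bond to O5. In this step the formyl group on C7 changes its oxygen partner from O5 to O2. At the saddle point the reacting atoms C1, O2, C7 and O5 form a ring of four atoms. The product, `CN1C[O:5][CH:1]1[O:2][CH:7]=O`, has a new four-membered ring of the nitrogen, the methylene carbon, O5 and C1, and C1 now bears one hydrogen and O2, the oxygen of a formate ester whose carbon is C7.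

Electronic energies in the gas phase, barriers from the minimum at the reactant end of the path; both levels on geometries from B3LYP-D3(BJ)/def2-SVP. This step's barrier reads 76.8 kcal/mol at B3LYP/def2-SVP and 75.7 kcal/mol at B3LYP-D3(BJ)/def2-SVP, a move by -1.1 kcal/mol. In its class, 72 steps computed alike, the same change comes to -0.2 kcal/mol in the median and to between -0.8 kcal/mol and +0.4 kcal/mol in eight of ten: this step lies under the lower end of that span. In the median the class hardly moves, by -0.2 kcal/mol: what matters is the allowance; take the barrier at B3LYP/def2-SVP of a next step computed alike and add the median of its class; the barrier at B3LYP-D3(BJ)/def2-SVP should lie within 0.6 kcal/mol of that: the sum lay that near in eight of ten or more of the steps counted. If nothing is added, this step's barrier at B3LYP/def2-SVP is 1.1 kcal/mol off the one at B3LYP-D3(BJ)/def2-SVP; once the median is added the distance is 0.9 kcal/mol (the sum: 76.6 kcal/mol): outside the allowance. This step is itself among the 72 steps counted.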